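What could the forecaster see? Only the two drawn molecules, the list of bonds that change, and the question. It saw no energy, no length, no bond order. I start from the same place.

I name the players. In the calculation's naming, partner A is `[CH2:3]=[N+:1]([O-:6])C1CC1`, which bears N1, C3 and O6, and partner B is `[CH2:2]=[C:4](C)[N+](=O)[O-]`, which bears C2 and C4. The whole reaction is `C1CC1[N+:1](=[CH2:3])[O-:6].C[C:4]([N+](=O)[O-])=[CH2:2]>>C[C@@:4]1([N+](=O)[O-])[CH2:3][N:1](C2CC2)[O:6][CH2:2]1`. I read the drawing. C3 is a methylene carbon doubly bonded to N1. N1 carries a cyclopropyl ring and the formal positive charge. O6 carries the formal negative charge. On the other molecule, C2 is a terminal methylene carbon. C4 bears a methyl group and a nitro group. The bond C3-C4 forms. The bond O6-C2 forms. That makes a five-membered ring in the product `C[C@]1([N+](=O)[O-])CON(C2CC2)C1`. I commit to that and move on.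

Now the forecast. The forecaster reasoned that the nitro group pulls electron density out of the double bond. It reasoned that C2 would be the electrophilic end of the alkene. It thought that the oxygen of the dipole, paired with that end, should give the tighter contact at the transition state. The carbon-carbon contact should stay longer, the forecaster argued, since C4 is quaternary and carries two substituents. For the barrier, the forecaster reasoned that a strongly activated alkene and an electron-rich dipole should meet with little cost. The forecaster judged the partners well matched and the reaction strongly exothermic, so it expected an early transition state with both forming bonds still long.

That is the whole forecast. Now I go to the calculation, one question at a time.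

How many stages? On this point, the path has a single stage. The reacting atoms form a ring of five atoms at the saddle point, and the shape is exo. The optimised saddle point carries a single imaginary frequency of 398i cm-1.

How long is the carbon-carbon contact? The optimised structure has C3-C4 measuring 2.21 Å at the transition state. The forecast of 2.40 Å for C3-C4 is 0.19 Å longer than the calculated value.

And the oxygen end? There I find O6-C2 measuring 1.92 Å. For this second distance, the forecast of 2.05 Å for O6-C2 is 0.13 Å longer than the calculated value and counts as a hit.

For reference I note where both end up. The finished ring has C3-C4 measuring 1.56 Å at the product end of the path and O6-C2 measuring 1.44 Å.

Next, the orbitals. I look at both directions, and the gap from the HOMO of partner B to the LUMO of partner A at B3LYP-D3(BJ)/def2-SVP, 7.3 eV, is larger than the gap from the HOMO of partner A to the LUMO of partner B at B3LYP-D3(BJ)/def2-SVP, 3.6 eV. Does charge move between the partners? I need a convention here: bond orders are Wiberg bond orders in the IAO basis and charges are IAO charges, at B3LYP-D3(BJ)/def2-SVP. With that fixed, partner A has given up 0.10 e of charge at the transition state.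

Now the energy. A convention again: barriers are counted from the complex of the two partners; unless something else is named they are given in electronic energy, in the gas phase, at ωB97M-V/def2-TZVP//B3LYP-D3(BJ)/def2-SVP. What does bending the two molecules cost, and what comes back? In the computed decomposition, the 13.0 kcal/mol of electronic energy to distort partner A, the 13.6 kcal/mol of electronic energy to distort partner B and the electronic interaction energy of -22.6 kcal/mol between them add up to the barrier of 4.0 kcal/mol in electronic energy above the separated molecules at B3LYP-D3(BJ)/def2-SVP in the gas phase. I keep that and turn to the barrier that was asked for. The climb is a barrier in electronic energy above the complex of the two partners at ωB97M-V/def2-TZVP//B3LYP-D3(BJ)/def2-SVP in the gas phase that comes to 15.1 kcal/mol. On the height of the climb, the blind forecast of 13.0 kcal/mol for the barrier in electronic energy above the complex of the two partners at ωB97M-V/def2-TZVP//B3LYP-D3(BJ)/def2-SVP in the gas phase lies 2.1 kcal/mol under the calculated value. Beyond the saddle point lies a -22.8 kcal/mol reaction energy in electronic energy between the minima at the two ends of the path at ωB97M-V/def2-TZVP//B3LYP-D3(BJ)/def2-SVP in the gas phase.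

One question is left. How far have the bonds come at the saddle point? By bond order, C3-C4 has covered 36% of the way to its product bond order at the transition state, and O6-C2 has covered 49% of the way to its product bond order. Then the mean: on average the two forming bonds stand at 42% of their change in bond order. As to where the saddle point lies along the path, the blind forecast that the transition state would be early does not hold: the transition state is central.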